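Student: What happens when these two molecules meet?

Tutor: Which atoms have joined at the top of the climb, and how far has each new link come by then? Let us start from the drawing: `[CH2:3]=[S+:2][O-:9].C[C:4]#[C:8]CO>>C[C:4]1=[C:8](CO)[CH2:3][S:2][O:9]1`.

The step drawn here, read from left to right, is a 1,3-dipolar cycloaddition of a sulfine (a thiocarbonyl oxide) to an alkyne.

Partner A is `[CH2:3]=[S+:2][O-:9]`, which bears S2, C3 and O9, and partner B is `C[C:4]#[C:8]CO`, which bears C4 and C8. Read partner A along its chain. C3 is a methylene end, double-bonded to S2. S2 carries the positive formal charge, and O9, bonded to S2, carries the negative one. In partner B a triple bond joins C4 and C8. C4 bears a methyl group and C8 bears a hydroxymethyl group.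

Now compare the two sides of the arrow. Two bonds form, C3-C8 and O9-C4, and they close a five-membered ring of C3, S2, O9, C4 and C8. In the product C3-S2 drops to a single bond, C8-C4 is a double bond, and the formal charges are gone. Several things remain open. How long are the two new links at the transition state? How far has each one come? Which partner gives electrons? What does the climb cost, and where does the step end?

Take the lengths. The optimised transition state has C3-C8 at 2.14 Å and O9-C4 at 2.32 Å at the transition state. For comparison, the finished ring has a C3-C8 distance of 1.51 Å at the product end of the path and an O9-C4 distance of 1.36 Å.

How far has each link come? The charges are IAO charges and the bond orders are of Wiberg's kind, in the IAO basis, at B3LYP-D3(BJ)/def2-SVP. The bond order of C3-C8 at the transition state, 0.37, is larger than that of O9-C4, 0.24. C3-C8 has made 36% of its change in bond order at the transition state, and O9-C4 has made 22% of its change in bond order. On average the two forming bonds stand at 29% of their change in bond order, and this is an early transition state. The bonds already present in the partners show a C3-S2 bond order of 1.37 at the transition state, a C8-C4 bond order of 2.41 and an S2-O9 bond order of 1.18. The path runs in one stage.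

Which partner gives electrons? Partner B has given up 0.08 e of charge at the transition state, and partner A has taken up 0.08 e of charge at the transition state. Among the frontier orbitals, the gap from the HOMO of partner A to the LUMO of partner B at B3LYP-D3(BJ)/def2-SVP, 7.9 eV, is larger than the gap from the HOMO of partner B to the LUMO of partner A at B3LYP-D3(BJ)/def2-SVP, 4.7 eV.

Now for the height of the climb. Energies are given in electronic energy at ωB97M-V/def2-TZVP//B3LYP-D3(BJ)/def2-SVP in the gas phase and a barrier is counted from the separated molecules, unless something else is named. The calculation arrives at a barrier that comes to 21.1 kcal/mol above the separated molecules, in electronic energy at ωB97M-V/def2-TZVP//B3LYP-D3(BJ)/def2-SVP in the gas phase.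

What does it cost to bend each partner into shape? The electronic distortion energy of partner A at B3LYP-D3(BJ)/def2-SVP in the gas phase, 12.1 kcal/mol, is larger than that of partner B, 9.7 kcal/mol. Set against that cost is an electronic interaction energy of -10.8 kcal/mol between the two distorted partners at the transition state at B3LYP-D3(BJ)/def2-SVP in the gas phase. The 12.1 kcal/mol of electronic energy to distort partner A, the 9.7 kcal/mol of electronic energy to distort partner B and the electronic interaction energy of -10.8 kcal/mol between them add up to the barrier of 11.0 kcal/mol in electronic energy above the separated molecules at B3LYP-D3(BJ)/def2-SVP in the gas phase.

Where does the step end, once the ring is closed? The path finishes with a reaction energy that comes to -53.9 kcal/mol between the separate, relaxed molecules of the two sides, in electronic energy at ωB97M-V/def2-TZVP//B3LYP-D3(BJ)/def2-SVP in the gas phase.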